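Take the left side of `Cl/[CH:1]=[CH:9]/[CH:3]=[CH2:4].C[C:2](C)=[CH:6]C(=O)C(F)(F)F>>C[C:2]1(C)[C@H:1](Cl)[CH:9]=[CH:3][CH2:4][C@@H:6]1C(=O)C(F)(F)F`. C1, at one end of the diene, carries a chlorine, and C4, at the other end, is a plain methylene end. In the second molecule, C2 carries two methyl groups, and its neighbour C6 carries the trifluoroacetyl group. On the right side, C1-C2 is a new bond between the chlorine-bearing carbon and the carbon with the two methyl groups. C4-C6 is a new bond between the methylene end and the carbon with the trifluoroacetyl group. C3-C9 rises to a double bond, and C1-C9, C3-C4 and C6-C2 drop to single bonds.

The step drawn here, read from left to right, is a Diels-Alder reaction.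

The saddle point and the minima on both sides were optimised at B3LYP-D3(BJ)/def2-SVP. The optimised saddle point is endo, with the trifluoroacetyl carbonyl group s-cis to the C6-C2 double bond and the reacting atoms in a ring of six atoms. Every other level here is a single point on those geometries. How high is the barrier at each level? How far apart do the levels put it? And what energy separates the two sides?

For the energies, unless the sentence names something else, read every energy as electronic energy at B3LYP-D3(BJ)/def2-SVP in the gas phase and every barrier as measured from the separated molecules. The starting point is a barrier that comes to 13.1 kcal/mol in electronic energy above the separated molecules at B3LYP-D3(BJ)/def2-SVP in the gas phase. Among the single points, one has a barrier that comes to 11.7 kcal/mol in electronic energy above the separated molecules at PBE0-D3(BJ)/def2-SVP//B3LYP-D3(BJ)/def2-SVP in the gas phase. A second has a barrier that comes to 20.4 kcal/mol in electronic energy above the separated molecules at M06-2X/def2-TZVP//B3LYP-D3(BJ)/def2-SVP in the gas phase. The third has a barrier that comes to 20.9 kcal/mol in electronic energy above the separated molecules at ωB97X-D/6-311+G(d,p)//B3LYP-D3(BJ)/def2-SVP in the gas phase.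

Now the two ends of the path, with the diene and its partner on one side and the ring product on the other. The optimised geometry's own level has a reaction energy that comes to -39.2 kcal/mol in electronic energy between the separate, relaxed molecules of the two sides at B3LYP-D3(BJ)/def2-SVP in the gas phase. The first single point has a reaction energy that comes to -48.5 kcal/mol in electronic energy between the separate, relaxed molecules of the two sides at PBE0-D3(BJ)/def2-SVP//B3LYP-D3(BJ)/def2-SVP in the gas phase. Next comes a reaction energy that comes to -38.7 kcal/mol in electronic energy between the separate, relaxed molecules of the two sides at M06-2X/def2-TZVP//B3LYP-D3(BJ)/def2-SVP in the gas phase. The third entry is a reaction energy that comes to -42.0 kcal/mol in electronic energy between the separate, relaxed molecules of the two sides at ωB97X-D/6-311+G(d,p)//B3LYP-D3(BJ)/def2-SVP in the gas phase.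

That leaves the distance between the levels at the saddle point, taken in the same order. To begin, with B3LYP-D3(BJ)/def2-SVP as the reference, PBE0-D3(BJ)/def2-SVP//B3LYP-D3(BJ)/def2-SVP gives a barrier, counted from the separated molecules, that is 1.4 kcal/mol lower, in electronic energy in the gas phase. Next, with B3LYP-D3(BJ)/def2-SVP as the reference, M06-2X/def2-TZVP//B3LYP-D3(BJ)/def2-SVP gives a barrier, counted from the separated molecules, that is 7.3 kcal/mol higher, in electronic energy in the gas phase. Finally, with B3LYP-D3(BJ)/def2-SVP as the reference, ωB97X-D/6-311+G(d,p)//B3LYP-D3(BJ)/def2-SVP gives a barrier, counted from the separated molecules, that is 7.8 kcal/mol higher, in electronic energy in the gas phase.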